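In `CO[C:5]([O:7][CH2:3][C:6](CC(C)C)=[CH2:8])=[S:4]`, C5 carries a methoxy group, a double bond to S4 and a single bond to O7. O7 is bonded to the methylene carbon C3, C3 is joined to C6, and C6 bears an isobutyl group and a double bond to the methylene end C8. The reaction as drawn takes this molecule to `CO[C:5](=[O:7])[S:4][CH2:8][C:6](CC(C)C)=[CH2:3]`, in which S4 is bonded to C8 and C5 has a double bond to O7. S4-C8 forms and O7-C3 breaks. C5-O7 rises to a double bond and S4-C5 drops to a single bond; C3-C6 rises to a double bond and C6-C8 drops to a single bond. The step drawn here, read from left to right, is a concerted [3,3] rearrangement of an O-allylic thiono compound to the S-allylic thiolo compound. At the transition state the reacting atoms form a ring of six atoms, in the chair shape.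

What should the structures alone lead one to anticipate? The forecaster expected the exchange of a carbon-sulfur double bond and a carbon-oxygen single bond for a carbon-oxygen double bond and a carbon-sulfur single bond to release energy because it judged the carbonyl far stronger than the thiocarbonyl. The forecaster reasoned that the alkene would contribute nothing net because its substitution pattern should stay the same. In the forecaster's view the methoxy group was a spectator on both sides. For the climb, the forecaster reasoned that the large, soft sulfur would form its new bond early and that the weak carbon-oxygen single bond would break readily. The shift should then be easier than in the all-oxygen analogue.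

How high, then, is the saddle point? Unless something else is named, an energy here is an electronic energy at ωB97M-V/def2-TZVP on geometries from B3LYP-D3(BJ)/def2-SVP in the gas phase, and a barrier is counted from the reactant at its lowest located minimum. For this step the calculation gives a 32.2 kcal/mol barrier in electronic energy above the reactant at its lowest located minimum at ωB97M-V/def2-TZVP//B3LYP-D3(BJ)/def2-SVP in the gas phase. The blind forecast of 24.0 kcal/mol for the barrier in electronic energy above the reactant at its lowest located minimum at ωB97M-V/def2-TZVP//B3LYP-D3(BJ)/def2-SVP in the gas phase came out 8.2 kcal/mol too low.

The same saddle point has a second count, from another zero, and that count yields a 29.9 kcal/mol barrier in electronic energy above the minimum at the reactant end of the path at ωB97M-V/def2-TZVP//B3LYP-D3(BJ)/def2-SVP in the gas phase.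

The choice of level is a further matter. With the saddle point and the minima on both sides kept as optimised at B3LYP-D3(BJ)/def2-SVP, the barrier in electronic energy above the reactant at its lowest located minimum in the gas phase comes to 27.2 kcal/mol at B3LYP-D3(BJ)/def2-SVP, 25.1 kcal/mol at B3LYP-D3(BJ)/def2-TZVP, 30.4 kcal/mol at PBE0-D3(BJ)/def2-SVP, 31.4 kcal/mol at ωB97X-D/6-311+G(d,p) and 32.2 kcal/mol at ωB97M-V/def2-TZVP. Three shifts set these results against the level of the geometries. With the functional kept, going from B3LYP-D3(BJ)/def2-SVP to B3LYP-D3(BJ)/def2-TZVP//B3LYP-D3(BJ)/def2-SVP, in electronic energy in the gas phase, lowers the barrier, counted from the reactant at its lowest located minimum, by 2.1 kcal/mol. With the basis set kept, going from B3LYP-D3(BJ)/def2-SVP to PBE0-D3(BJ)/def2-SVP//B3LYP-D3(BJ)/def2-SVP, in electronic energy in the gas phase, raises the barrier, counted from the reactant at its lowest located minimum, by 3.2 kcal/mol. With both changed, going from B3LYP-D3(BJ)/def2-SVP to ωB97X-D/6-311+G(d,p)//B3LYP-D3(BJ)/def2-SVP, in electronic energy in the gas phase, raises the barrier, counted from the reactant at its lowest located minimum, by 4.2 kcal/mol.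

There remains the place where the step leads. The path ends with a -12.5 kcal/mol reaction energy in electronic energy between the minima at the two ends of the path at ωB97M-V/def2-TZVP//B3LYP-D3(BJ)/def2-SVP in the gas phase. The geometry's own level has a -11.3 kcal/mol reaction energy in electronic energy between the minima at the two ends of the path at B3LYP-D3(BJ)/def2-SVP in the gas phase. The two sides show a -16.7 kcal/mol reaction energy in electronic energy between the separate, relaxed molecules of the two sides at ωB97M-V/def2-TZVP//B3LYP-D3(BJ)/def2-SVP in the gas phase. On where the step ends, the blind forecast of -17.0 kcal/mol for the reaction energy in electronic energy between the separate, relaxed molecules of the two sides at ωB97M-V/def2-TZVP//B3LYP-D3(BJ)/def2-SVP in the gas phase came out 0.3 kcal/mol too low, which counts as a hit.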